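Let us look at what sits around the reacting atoms in `[CH:4](=[CH2:8])COc1c(C(=O)/C=C/c2cc(OCc3ccccc3)c(OC)cc2)cc(c([c:7]1)C)C>>c1ccccc1COc1cc(ccc1OC)/C=C/C(c1c2[c:7]([CH2:8][CH:4]CO2)c(C)c(c1)C)=O`. C7 is a ring carbon with an open valence, flanked by a ring carbon bearing a methyl group and by the ring carbon that carries the ether oxygen. That oxygen is joined through a methylene group to C4, and C4 carries a double bond to C8, a terminal methylene. Next to the oxygen-bearing carbon stands the ring carbon with the ketone. C8-C7 forms and C8-C4 falls to a single bond. The product as drawn has its open valence on C4.

The step is an attack of an aryl radical on an allyl group that makes a six-membered ring.

What would we expect from the structures alone? The forecaster reasoned that this radical would be very reactive and that the closure would be strongly exothermic. One would therefore expect an early transition state with a long forming bond. Attack at the unsubstituted terminal carbon should be easy. The forecaster reasoned that the tether would add a penalty in reaching the far alkene carbon, and that freezing its rotations would cost further free energy.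

Now for the geometries. We open the comparison on the alkene with a C8-C4 length of 1.32 Å at the reactant end of the path. The calculation then has C8-C7 of length 2.30 Å at the saddle and C8-C4 at 1.35 Å at the saddle point. On the forming bond, the guess of 2.30 Å for C8-C7 proved right to the printed digit. The closed ring carries C8-C7 of length 1.51 Å at the path's product end, next to C8-C4 at 1.48 Å at the product end.

We turn to the energies, and here numbers mean gas-phase free energy (298 K, 1 atm, low modes after Grimme), measured from the reactant-side minimum. The neural network potential OrbMol v2 gave the energies and structures. For this closure the computation returns an 8.3 kcal/mol barrier. The blind forecast of 8.5 kcal/mol for the barrier proved 0.2 kcal/mol too high. Last on the board goes a reaction energy that comes to -34.5 kcal/mol between the minima at either end. The path began from a single initial conformer. The potential stands in for ωB97M-V/def2-TZVPD.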